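`Clc1ccc(/[CH:1]=[S+:4]/[O-:7])cc1.C[C:9]#[C:2]CC#N`

The ring of atoms in which the bonds change has five atoms: C1, S4 and O7 from one molecule, C9 and C2 from the other. The whole reaction, with labels on the reacting atoms, is `Clc1ccc(/[CH:1]=[S+:4]/[O-:7])cc1.C[C:9]#[C:2]CC#N>>C[C:9]1=[C:2](CC#N)[C@@H:1](c2ccc(Cl)cc2)[S:4][O:7]1`. The three-atom unit belongs to the sulfine `[O-:7]/[S+:4]=[CH:1]/c1ccc(Cl)cc1`, in which C1 is double-bonded to S4 and S4 carries O7, with a formal positive charge on S4 and a formal negative charge on O7. C1 bears one hydrogen and a para-chlorophenyl group, and as drawn this aryl group stands trans to O7 across the double bond. The two-atom unit is the triple bond of the internal alkyne `C[C:9]#[C:2]CC#N`, which joins C9 and C2. C9 carries a methyl group; C2 carries a cyanomethyl group, a methylene that ends in the cyano group.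

Two bonds form: C1-C2 joins the sulfine carbon to the alkyne carbon with the cyanomethyl group, and O7-C9 joins the oxygen to the alkyne carbon with the methyl group. In the same step C1-S4 drops to a single bond and C2-C9 drops to a double bond. The product `C[C:9]1=[C:2](CC#N)[C@@H:1](c2ccc(Cl)cc2)[S:4][O:7]1` is a neutral five-membered ring of one oxygen, one sulfur and three carbons, with its one ring double bond between the two former alkyne carbons. Sulfur now has two neighbours, C1 and O7, and the formal charges are gone. C1 is a stereocentre in the ring, still carrying its hydrogen and the aryl group. C2, next to it, keeps the cyanomethyl group, whose cyano group lies outside the ring. C9 keeps the methyl group and is the ring carbon attached to oxygen.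

For this reaction's class there is a card, counted over 39 reactions that we computed ourselves; as drawn, each is a 1,3-dipolar cycloaddition of a sulfine (a thiocarbonyl oxide) to an alkyne, and each has a path that joins its two ends; all of them pair a thiocarbonyl S-oxide with an internal alkyne, and vary in the group trans to the oxygen on the thiocarbonyl S-oxide's hydrogen-bearing carbon and in the group on the triple bond across from the methyl group; this reaction, of which the same holds, is not among them. The level is ωB97M-V/def2-TZVP//B3LYP-D3(BJ)/def2-SVP in the gas phase, the energies are electronic, and a barrier counts from the separated molecules. On the card the middle eight tenths of the barriers run from 17.9 kcal/mol to 24.1 kcal/mol, around a median of 21.2 kcal/mol: that median is the estimate for this reaction. How far such an estimate carries, the members show: left out in turn and given the median of the others, they are missed by 2.0 kcal/mol on the mean; for 49% of them the estimate lies within two kcal/mol. Computed for this reaction itself, the barrier is 16.9 kcal/mol. Against the card's middle eight tenths this barrier lies under the span's lower end. The estimate came out 4.3 kcal/mol too high, a miss larger than the card's mean error of 2.0 kcal/mol. At the saddle point, for C1-C2 eight of ten of the card's reactions have 2.16 Å to 2.31 Å; their median, the estimate, is 2.28 Å, and the calculation gives 2.23 Å, 0.05 Å from it; for O7-C9 eight of ten of the card's reactions have 2.09 Å to 2.28 Å; their median, the estimate, is 2.20 Å, and the calculation gives 2.15 Å, 0.05 Å from it. C1-C2 is the longer of the two forming bonds in the card's estimate and in the calculation alike. The saddle point is early, judged by how far the bond changes have come.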